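`O=C(C(F)(F)F)[C:9]#[N+:3][S-:1].CS[CH:4]=[CH2:8]`

A trifluoroacetyl group sits on C9 and a methylthio group sits on C4 in the two partners of `O=C(C(F)(F)F)[C:9]#[N+:3][S-:1].CS[CH:4]=[CH2:8]>>CS[C@@H:4]1[S:1][N:3]=[C:9](C(=O)C(F)(F)F)[CH2:8]1`. N3 stands between C9 and the terminal sulfur S1, and it bears a formal positive charge while S1 bears a formal negative one. C8 is the bare methylene end of the double bond to C4. C9-C8 forms, S1-C4 forms, C9-N3 drops from a triple to a double bond, and C8-C4 drops to a single bond. The product of the step is a five-membered ring. The step drawn here, read from left to right, is a 1,3-dipolar cycloaddition of a nitrile sulfide to an alkene.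

The forecaster reasoned that the trifluoroacetyl group would pull electron density out of the dipole and lower its empty orbital. It reasoned that the methylthio group would raise the filled orbital of the alkene. The forecaster expected the narrowed frontier gap to ease the climb to the transition state. For the overall energy, the forecaster judged that two new sigma bonds should more than repay the pi bonding given up. It also expected the weaker carbon-sulfur bond to temper that release.

To fix terms, unless something else is named, an energy here is an electronic energy at ωB97M-V/def2-TZVP on geometries from B3LYP-D3(BJ)/def2-SVP in the gas phase, and a barrier is counted from the separated molecules. The calculation gives this step a barrier in electronic energy above the separated molecules at ωB97M-V/def2-TZVP//B3LYP-D3(BJ)/def2-SVP in the gas phase that comes to 3.0 kcal/mol. On the climb to the transition state, the blind forecast of 8.0 kcal/mol for the barrier in electronic energy above the separated molecules at ωB97M-V/def2-TZVP//B3LYP-D3(BJ)/def2-SVP in the gas phase was 5.0 kcal/mol too high.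

Zero-point energy is the vibrational energy that a molecule keeps even in its lowest vibrational state. With that term included, the step has a barrier in electronic energy with zero-point energy above the separated molecules at ωB97M-V/def2-TZVP//B3LYP-D3(BJ)/def2-SVP in the gas phase that comes to 3.8 kcal/mol. Next in line is a barrier in enthalpy above the separated molecules at ωB97M-V/def2-TZVP//B3LYP-D3(BJ)/def2-SVP in the gas phase that comes to 3.6 kcal/mol. The step to free energy yields a barrier in free energy (harmonic, 1 atm) above the separated molecules at ωB97M-V/def2-TZVP//B3LYP-D3(BJ)/def2-SVP in the gas phase that comes to 16.0 kcal/mol. A separate treatment of the low modes brings a barrier in free energy (low modes after Grimme, 1 atm) above the separated molecules at ωB97M-V/def2-TZVP//B3LYP-D3(BJ)/def2-SVP in the gas phase that comes to 17.1 kcal/mol. The other standard state brings a barrier in free energy (harmonic, 1 M) above the separated molecules at ωB97M-V/def2-TZVP//B3LYP-D3(BJ)/def2-SVP in the gas phase that comes to 14.1 kcal/mol. Its counterpart with the low modes treated is a barrier in free energy (low modes after Grimme, 1 M) above the separated molecules at ωB97M-V/def2-TZVP//B3LYP-D3(BJ)/def2-SVP in the gas phase that comes to 15.3 kcal/mol.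

The count can also start from the complex that the two partners form. From that zero the step shows a barrier in electronic energy above the complex of the two partners at ωB97M-V/def2-TZVP//B3LYP-D3(BJ)/def2-SVP in the gas phase that comes to 9.6 kcal/mol. In free energy the same zero carries a barrier in free energy (harmonic, 1 M) above the complex of the two partners at ωB97M-V/def2-TZVP//B3LYP-D3(BJ)/def2-SVP in the gas phase that comes to 10.8 kcal/mol. Counted from the complex of the two partners the barrier in electronic energy at B3LYP-D3(BJ)/def2-SVP in the gas phase is 9.5 kcal/mol higher than counted from the separated molecules. The depth of the complex is no sharp number here: in a double-zeta basis close partners borrow each other's basis functions, and that lowers both the complex and the transition state by a few kcal/mol against the separated molecules.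

The step ends with a reaction energy of -60.2 kcal/mol in electronic energy between the separate, relaxed molecules of the two sides at ωB97M-V/def2-TZVP//B3LYP-D3(BJ)/def2-SVP in the gas phase. The blind forecast of -48.0 kcal/mol for the reaction energy in electronic energy between the separate, relaxed molecules of the two sides at ωB97M-V/def2-TZVP//B3LYP-D3(BJ)/def2-SVP in the gas phase was 12.2 kcal/mol too high. The path has a reaction energy of -53.6 kcal/mol in electronic energy between the minima at the two ends of the path at ωB97M-V/def2-TZVP//B3LYP-D3(BJ)/def2-SVP in the gas phase. The same path also has a reaction energy of -41.6 kcal/mol in electronic energy between the minima at the two ends of the path at B3LYP-D3(BJ)/def2-SVP in the gas phase.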